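In the drawn reaction `C1COC([C:5](=[CH2:1])[CH2:6][S:2][C:7]#[N:8])O1>>C1COC([C:5]([CH2:1][N:8]=[C:7]=[S:2])=[CH2:6])O1`, C5 carries a five-membered ring with two oxygen atoms, bonded through the ring carbon that lies between those oxygens. C5 also holds the terminal methylene C1 through a double bond and the methylene C6 through a single bond. On C6 stands S2, and S2 bears the cyano group, with C7 triple-bonded to N8. On the right-hand side N8 stands between C1 and C7, C7 stands between N8 and S2, S2 is the terminal atom of that unit, and the terminal methylene is now C6. The ring with the two oxygen atoms and its bond to C5 are drawn alike on both sides.

The step drawn here, read from left to right, is a [3,3]-sigmatropic rearrangement of an allylic cyanate or thiocyanate to an isocyanate or isothiocyanate.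

Read across the arrow, N8-C1 forms and S2-C6 breaks. C6-C5 rises to a double bond, C5-C1 drops to a single bond, C7-S2 rises to a double bond, and N8-C7 drops to a double bond. The atoms C1, C5, C6, S2, C7 and N8 make a chain of six atoms, and N8 at one end meets C1 at the other, so the reacting atoms form a ring of six atoms at the transition state.

The setting, unless another is named: electronic energy, B3LYP-D3(BJ)/def2-SVP, the gas phase, with a barrier measured from the minimum at the reactant end of the path. Charges are IAO charges and bond orders are Wiberg bond orders in the IAO basis. The two bonds to watch along the path are N8-C1 and S2-C6. For these two, the point at 3% of the stretch of the path in which the bonds change has an electronic energy at B3LYP-D3(BJ)/def2-SVP in the gas phase of 6.6 kcal/mol above the minimum at the reactant end of the path, with 2.76 Å for N8-C1 (bond order 0.03), 2.00 Å for S2-C6 (0.83).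

Where does the transition state lie? The transition state comes at 48% of the stretch of the path in which the bonds change. What do N8-C1 and S2-C6 look like at that point? The point at 48% of the stretch of the path in which the bonds change has an electronic energy at B3LYP-D3(BJ)/def2-SVP in the gas phase of 18.2 kcal/mol above the minimum at the reactant end of the path, with 2.14 Å for N8-C1 (bond order 0.31), 2.61 Å for S2-C6 (0.32). Which of the two bonds has come further there? S2-C6 is further along than N8-C1 at the transition state. Early or late is judged here by the bond orders: on average the two forming and breaking bonds have come 49% of their way at the transition state (early under 40%, late over 60%), which makes it central; the place on the way, in per cent of the stretch, is a second measure.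

How high is the barrier? The calculation gives a barrier that comes to 18.2 kcal/mol above the minimum at the reactant end of the path, in electronic energy at B3LYP-D3(BJ)/def2-SVP in the gas phase. Beside it stands a barrier that comes to 27.4 kcal/mol above the minimum at the reactant end of the path, in electronic energy at ωB97M-V/def2-TZVP//B3LYP-D3(BJ)/def2-SVP in the gas phase.

Do N8-C1 and S2-C6 change together or one after the other? Along the path N8-C1 lags behind S2-C6. S2-C6 reaches half of its change at 36% of the stretch of the path in which the bonds change, and N8-C1 reaches half of its change at 59% of that stretch. Along the path the bonds change in one stage.

For N8-C1 and S2-C6 once more, the point at 100% of the stretch of the path in which the bonds change has an electronic energy at B3LYP-D3(BJ)/def2-SVP in the gas phase of 0.0 kcal/mol above the minimum at the reactant end of the path, with 1.50 Å for N8-C1 (bond order 0.91), 3.17 Å for S2-C6 (0.02). At 100% of that stretch the path is not yet at its end: the energy there lies 11.8 kcal/mol above the minimum at the product end of the path. The calculation puts the whole step at a reaction energy of -11.8 kcal/mol between the minima at the two ends of the path, in electronic energy at B3LYP-D3(BJ)/def2-SVP in the gas phase. With the geometries unchanged, a better level, ωB97M-V/def2-TZVP, gives this step a reaction energy of -3.4 kcal/mol.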